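`COC(=O)C[C:7](C)=[CH2:8].C[C:5](=[O:3])[O:9][OH:4]>>COC(=O)C[C@@:7]1(C)[CH2:8][O:4]1.C[C:5]([OH:3])=[O:9]`

`C[C:7](c1c(F)c(F)c(F)c(F)c1F)=[CH2:8].C[C:5](=[O:3])[O:9][OH:4]>>C[C@:7]1(c2c(F)c(F)c(F)c(F)c2F)[CH2:8][O:4]1.C[C:5]([OH:3])=[O:9]`

As drawn, from left to right, either reaction is an epoxidation of an alkene by a peracid (the Prilezhaev reaction).

Both reactions use the same oxidant, peracetic acid, which holds a carbonyl carbon C5 with its carbonyl oxygen O3 and a peroxy chain running from O9 through O4 to H4. Both alkenes also share one core: a terminal methylene carbon C8 double-bonded to C7, which bears a methyl group. In the (methoxycarbonyl)methyl member and the pentafluorophenyl member alike, O4 passes from the peracid to the alkene and H4 passes to O3. C8-O4 forms, C7-O4 forms and H4-O3 forms, while O4-O9 breaks and O4-H4 breaks. C8-C7 drops to a single bond, C5-O3 drops to a single bond and O9-C5 rises to a double bond.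

The one group that is changed sits on C7, an atom that gains a bond to O4. In the (methoxycarbonyl)methyl member, a methylene carbon joins C7 and carries a methyl ester, which places the ester carbonyl carbon one atom away from C7. In the pentafluorophenyl member, a benzene ring joins C7 through one ring carbon, and each of the other five ring carbons bears fluorine.

Each alkene gives an epoxide, a three-membered ring of two carbons and one oxygen. One ring carbon of the epoxide bears the methyl group and the varied group, and the other is a methylene. The second product in both members is acetic acid, in which O3 carries the former H4 and O9 is the carbonyl oxygen.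

A barrier means, for both members, the height above the separated molecules; the energies at both levels rest on the geometries optimised at B3LYP-D3(BJ)/def2-SVP; electronic energy and the gas phase apply to every barrier here; a gap is called only where it is larger than 1.0 kcal/mol.

At B3LYP-D3(BJ)/def2-SVP the barrier is 7.8 kcal/mol for the (methoxycarbonyl)methyl member and 12.5 kcal/mol for the pentafluorophenyl member; the (methoxycarbonyl)methyl member's is the lower by 4.7 kcal/mol.

At B3LYP-D3(BJ)/def2-TZVP, the (methoxycarbonyl)methyl member has a barrier of 11.4 kcal/mol and the pentafluorophenyl member one of 14.4 kcal/mol; the (methoxycarbonyl)methyl member's is the lower by 3.0 kcal/mol.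

Between B3LYP-D3(BJ)/def2-SVP and B3LYP-D3(BJ)/def2-TZVP the two barriers move by +3.6 kcal/mol (the (methoxycarbonyl)methyl member) and +1.9 kcal/mol (the pentafluorophenyl member); the gap between the two, counted as the pentafluorophenyl member's barrier less the (methoxycarbonyl)methyl member's, changes from +4.7 kcal/mol to +3.0 kcal/mol, by 1.7 kcal/mol.

Taking the counted pairs of the class together, 551 pairs of 404 reactions, 1.8 kcal/mol is the median size of a barrier's move and 0.5 kcal/mol that of a gap's; eight of ten gaps move by 1.0 kcal/mol or less; among the 390 pairs with a called gap at B3LYP-D3(BJ)/def2-SVP the order is the same at B3LYP-D3(BJ)/def2-TZVP for 355, the other way round for none and too close to call for 35; the count takes in this pair too.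

With a further pair of the class in view, the gap at B3LYP-D3(BJ)/def2-TZVP is estimated as the gap at B3LYP-D3(BJ)/def2-SVP, plus or minus 1.0 kcal/mol in eight cases of ten; against a gap's 0.5 kcal/mol, a barrier's own median move is 1.8 kcal/mol: twice as much or more; what is counted is what the change of level does to a pair's gap, not the error of either level.

Worked on this pair: a move of 1.7 kcal/mol, beyond the allowance of 1.0 kcal/mol; the pair's order holds: the (methoxycarbonyl)methyl member has the lower barrier at B3LYP-D3(BJ)/def2-SVP and at B3LYP-D3(BJ)/def2-TZVP.

How often such an estimate holds was counted on some computed cases of the class; for further cases it may hold less often.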